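`CC(C)(C)[S@:1](=O)[O:5][CH2:3][CH:6]=[C:4](C)C`

The sulfur S1 of the reactant bears a tert-butyl group, a doubly bonded oxygen and the singly bonded O5, and the alkene carbon C4 bears two methyl groups: `CC(C)(C)[S@:1](=O)[O:5][CH2:3][CH:6]=[C:4](C)C>>CC(C)(C)[S:1](=O)([C:4](C)(C)[CH:6]=[CH2:3])=[O:5]`. As drawn, from left to right, this step is a [2,3] rearrangement of an allyl sulfinate to an allyl sulfone. In the reactant, O5 links S1 to the methylene carbon C3, and C3 is attached to C6, a carbon with one hydrogen that is double-bonded to C4. S1 is drawn with a defined configuration. The new bond C4-S1 forms between the sulfur and the dimethyl-substituted end of the alkene, and C3-O5 breaks at the other end of the three-carbon chain. C6-C3 rises to a double bond, C4-C6 drops to a single bond, and O5-S1 rises to a double bond. In the product `[CH2:3]=[CH:6][C:4](C)(C)[S:1](=O)(=[O:5])C(C)(C)C`, S1 now bears two doubly bonded oxygens, the tert-butyl group and C4, a quaternary carbon with two methyl groups and a vinyl group whose methylene end is C3. On geometries from B3LYP-D3(BJ)/def2-SVP throughout: electronic energies in the gas phase, with barriers from the reactant at its lowest located minimum. This step's barrier is 35.7 kcal/mol at M06-2X/def2-TZVP and 33.8 kcal/mol at ωB97M-V/def2-TZVP: it moves by -1.9 kcal/mol. In its class 98 steps are computed alike, median move -1.5 kcal/mol; eight of ten are found in the span from -1.9 kcal/mol to -1.1 kcal/mol: this step lies at the lower edge of that span. For a next step computed alike, put the ωB97M-V/def2-TZVP barrier at the M06-2X/def2-TZVP barrier plus the class's median, allowance 0.4 kcal/mol: it held in eight of ten or more of these steps. Left as they are, this step's two barriers are 1.9 kcal/mol apart; the sum with the median is 34.2 kcal/mol, 0.4 kcal/mol the distance left: within the allowance. The 98 steps counted include this step.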